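`CO[C:9](=[CH2:1])[O:7][CH2:6][C:8]#[C:2]c1ccco1`

Let's read the board together. C9 carries a methoxy group, a double bond to the methylene end C1, and a single bond to O7. From O7 we go on to the methylene carbon C6, and C6 is bonded to the alkyne carbon C8. The other alkyne carbon, C2, carries the furan ring. Here is the whole change as drawn: `CO[C:9](=[CH2:1])[O:7][CH2:6][C:8]#[C:2]c1ccco1>>CO[C:9]([CH2:1][C:2](c1ccco1)=[C:8]=[CH2:6])=[O:7]`. We see that C1-C2 forms and O7-C6 breaks. C9-O7 rises to a double bond and C1-C9 drops to a single bond. C6-C8 gains double-bond character, and C2-C8 drops from a triple to a double bond.

As drawn, from left to right, this step is a propargyl Claisen-type [3,3]-sigmatropic rearrangement to an allene.

Now let's reason from the drawing alone, the way the forecaster did. The forecaster pictured the six atoms in one cyclic array and expected a single event through one transition state. The forecaster reasoned that the methoxy group on C9 would let O7-C6 stretch while C1-C2 stayed long. The forecaster thought the furan ring on C2 would reinforce that imbalance by stabilising negative charge at C2, a mistaken premise, since furan is a π donor and early O7-C6 cleavage would tend to leave positive charge on the propargyl unit. It concluded that O7-C6 would change before C1-C2. The forecaster judged that the methoxy group would ease the barrier and that the bending of the alkyne toward an allene would take part of that gain back. The new ester carbonyl should make the step strongly exothermic, and the forecaster concluded that the transition state would be central.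

Now we turn to the calculation. From here on, energies are given in electronic energy at B3LYP-D3(BJ)/def2-SVP in the gas phase and a barrier is counted from the minimum at the reactant end of the path, unless something else is named. The bond orders are of Wiberg's kind, in the IAO basis and the charges are IAO charges.

We keep our eyes on C1-C2 and O7-C6 as we walk the path from the reactant end: at 3% of the stretch of the path in which the bonds change, the electronic energy at B3LYP-D3(BJ)/def2-SVP in the gas phase is 11.4 kcal/mol above the minimum at the reactant end of the path, with C1-C2 at 2.67 Å (bond order 0.05), O7-C6 at 1.48 Å (0.86).

Where on this stretch does the summit lie? The transition state is reached at 36% of the stretch of the path in which the bonds change. The blind forecast that the transition state would be central does not hold: judged by how far the bond changes have come at the transition state, 33% on average (under 40% early, over 60% late), the transition state is early; the per cent of the stretch says where it lies on the way, which is another measure.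

How high is that summit? The calculation gives a barrier that comes to 22.2 kcal/mol above the minimum at the reactant end of the path, in electronic energy at ωB97M-V/def2-TZVP//B3LYP-D3(BJ)/def2-SVP in the gas phase. Beside it stands a barrier that comes to 17.9 kcal/mol above the minimum at the reactant end of the path, in electronic energy at B3LYP-D3(BJ)/def2-SVP in the gas phase. The blind forecast of 26.0 kcal/mol for the barrier in electronic energy above the minimum at the reactant end of the path at B3LYP-D3(BJ)/def2-SVP in the gas phase proved 8.1 kcal/mol too high.

And do the two bonds move as a pair, or one after the other? At the transition state, O7-C6 and C1-C2 are about equally far along. Across the stretch, O7-C6 has made half of its change by 45% of the stretch of the path in which the bonds change. For the new bond, C1-C2 has made half of its change by 49% of that stretch. On the sequence, the blind forecast that O7-C6 would change before C1-C2 along the path stays open: the calculation does not settle it. Over the whole path, the forecast that the path would run in one stage holds: the path runs in one stage.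

We return to C1-C2 and O7-C6 on the other side of the summit: at 50% of the stretch of the path in which the bonds change, the electronic energy at B3LYP-D3(BJ)/def2-SVP in the gas phase is 14.2 kcal/mol above the minimum at the reactant end of the path, with C1-C2 at 2.09 Å (bond order 0.50), O7-C6 at 1.85 Å (0.38).

The path goes on beyond the point at 50% of that stretch: the energy there is still 56.3 kcal/mol above the minimum at the product end of the path. Between the two minima, the calculation finds a -42.1 kcal/mol reaction energy between the minima at the two ends of the path, in electronic energy at B3LYP-D3(BJ)/def2-SVP in the gas phase.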